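Take the reaction as drawn, `C=C[C:2]#[N+:8][O-:3].CO[C@H](C)[CH:1]=[O:5]>>C=C[C:2]1=[N:8][O:3][C@H:1]([C@@H](C)OC)[O:5]1`, and start with what sits on the reacting atoms. As drawn, from left to right, this step is a 1,3-dipolar cycloaddition of a nitrile oxide to a carbonyl group. What is the left-hand molecule? It is the nitrile oxide `C=C[C:2]#[N+:8][O-:3]`: C2 carries a vinyl group and a triple bond to N8, N8 bears the formal plus charge, and O3, bonded to N8, bears the formal minus charge. And its partner? That is the aldehyde `CO[C@H](C)[CH:1]=[O:5]`: C1 has one hydrogen and a double bond to O5, and its neighbouring carbon is a stereocentre with a methoxy group and a methyl group. Which bonds must change? Two bonds form: C2-O5 links the nitrile oxide carbon to the carbonyl oxygen, and O3-C1 links the nitrile oxide oxygen to the carbonyl carbon. C2-N8 drops to a double bond, and O5-C1 drops to a single bond. What do you get? You get `C=C[C:2]1=[N:8][O:3][C@H:1]([C@@H](C)OC)[O:5]1`, with a new ring of five atoms and neither formal charge; C2 now bears O5, and C1, now a stereocentre, bears both O3 and O5. Geometries from B3LYP-D3(BJ)/def2-SVP; on them electronic energies in the gas phase, barriers from the separated molecules. Between B3LYP-D3(BJ)/def2-SVP and ωB97M-V/def2-TZVP this step's barrier moves by +2.2 kcal/mol: from 7.2 kcal/mol to 9.4 kcal/mol. In its class, 69 steps computed alike, the same change comes to +2.2 kcal/mol in the median and to between +1.5 kcal/mol and +3.0 kcal/mol in eight of ten: this step lies inside that span. The barrier at ωB97M-V/def2-TZVP of a next step computed alike is estimated by its barrier at B3LYP-D3(BJ)/def2-SVP with the class's median added, give or take 0.8 kcal/mol: eight of ten or more of the counted steps lay inside. If nothing is added, this step's barrier at B3LYP-D3(BJ)/def2-SVP is 2.2 kcal/mol off the one at ωB97M-V/def2-TZVP; the class's median added gives a sum of 9.4 kcal/mol, 0.0 kcal/mol away: within the allowance. The 69 steps counted include this step.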